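In `[CH:1]#[N+:5][S-:3].c1coc([C:6]#[N:8])n1>>c1coc(-[c:6]2[s:3][n:5][cH:1][n:8]2)n1`, one hydrogen sits on C1 of the left-hand molecule, and the cyano carbon C6 of the right-hand molecule carries a five-membered oxazole ring, attached through the ring carbon that stands between the ring oxygen and the ring nitrogen. As drawn, from left to right, this step is a 1,3-dipolar cycloaddition of a nitrile sulfide to a nitrile. In the nitrile sulfide, C1, N5 and S3 form an open chain, with C1 triple-bonded to N5 and N5 singly bonded to S3; the drawing places a formal positive charge on N5 and a formal negative charge on S3. In the nitrile, N8 is the terminal atom of the triple bond N8-C6 and bears no substituent. The product is one neutral molecule of two linked five-membered rings: the oxazole ring and a new ring made up of S3, N5, C1, N8 and C6. Two bonds form: C1-N8 joins the carbon end of the chain to the nitrile nitrogen, and S3-C6 joins the sulfur end to the nitrile carbon. The triple bonds of both reactants appear on the product side as bonds of the new ring. The geometries come from B3LYP-D3(BJ)/def2-SVP and stay the same at both levels; a reaction energy is the difference between the separate, relaxed molecules of the two sides; the energies are electronic, in the gas phase. The reaction energy of this step is -61.1 kcal/mol at M06-2X/def2-TZVP, -65.2 kcal/mol at ωB97M-V/def2-TZVP: the reaction energy shifts by -4.1 kcal/mol. Among the 61 steps counted for this class, the shift has its median at -5.0 kcal/mol; -5.6 kcal/mol to -4.2 kcal/mol holds eight of ten; among those counted, this step lies over that span. For a further step in this class, the class's rule gives its reaction energy at ωB97M-V/def2-TZVP as the one at M06-2X/def2-TZVP less 5.0 kcal/mol, with a margin of 0.8 kcal/mol (how far the span above reaches from its median); what the margin covers is the shift's spread among the counted steps, not the error of either level. On this step: -61.1 kcal/mol less 5.0 kcal/mol gives -66.1 kcal/mol, where ωB97M-V/def2-TZVP gives -65.2 kcal/mol, a gap of 0.9 kcal/mol, outside the margin.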